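Here is the step we are looking at today: `C/[N:4]=[CH:9]\[CH:1](O)O.[CH:6]#[CH:7]>>C[N:4]([CH:7]=[CH2:6])[CH:9]=[C:1](O)O`. Which bonds have to be made, and which broken? Two bonds form, C6-H1 and N4-C7, and one breaks, C1-H1. So H1 leaves C1 and lands on C6, while N4 picks up C7. Three further bonds change their order. C1-C9 rises to a double bond. N4-C9 drops to a single bond. C7-C6, drawn triple in `[CH:6]#[CH:7]`, drops to a double bond. What are you left with? N4 now carries three carbons: its methyl group, C7 and C9. C1 keeps both hydroxyl groups and sits at one end of a carbon-carbon double bond.

Where do the structures come from? The saddle point, in which the reacting atoms form a ring of six atoms, was optimised at B3LYP-D3(BJ)/def2-SVP, and so were the minima on both sides. Every other level here is a single point on those geometries. That leaves you with open questions. What does going to M06-2X/def2-TZVP do to the barrier? What does going to ωB97M-V/def2-TZVP do to it? And how high is the barrier at each of the three levels?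

What follows is electronic energy at B3LYP-D3(BJ)/def2-SVP in the gas phase wherever nothing else is named, with each barrier counted from the separated molecules.

Take the shifts one level at a time. In the calculation, going from B3LYP-D3(BJ)/def2-SVP to M06-2X/def2-TZVP//B3LYP-D3(BJ)/def2-SVP, in electronic energy in the gas phase, raises the barrier, counted from the separated molecules, by 10.2 kcal/mol. Now the next level: going from B3LYP-D3(BJ)/def2-SVP to ωB97M-V/def2-TZVP//B3LYP-D3(BJ)/def2-SVP, in electronic energy in the gas phase, raises the barrier, counted from the separated molecules, by 10.6 kcal/mol.

And the barriers themselves? Keeping the structures of the saddle point and of the minima on both sides as B3LYP-D3(BJ)/def2-SVP gave them, the barrier in electronic energy above the separated molecules in the gas phase is 34.5 kcal/mol at B3LYP-D3(BJ)/def2-SVP, 44.6 kcal/mol at M06-2X/def2-TZVP and 45.1 kcal/mol at ωB97M-V/def2-TZVP.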